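Student: How high is the barrier when `[CH2:3]=[C:4]=[NH:5]` and `C=C[C:8](=O)[NH:2]N` react to give `[H]/N=C(/CC(=O)C=C)NN`, and what does that number come to at other levels of theory?

Tutor: Start with the bonds that have to be made and broken. C3-C8 forms, N2-C4 forms, and N2-C8 breaks. Read that from the view of the carbonyl carbon: C8 trades N2 for C3, and N2 ends up on C4. C3-C4 drops to a single bond, and C3, the methylene end of `[CH2:3]=[C:4]=[NH:5]`, becomes the link between C4 and C8. The vinyl group and the carbonyl oxygen stay on C8, and the amino group stays on N2.

All of this happens in one saddle point, where four of the reacting atoms, C3, C4, N2 and C8, form a ring, and N5 stands outside it. That saddle point and the minima on both sides were optimised at B3LYP-D3(BJ)/def2-SVP in the gas phase. Every other level here is a single point on those geometries.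

That leaves three open questions. How high is the barrier at the level of the geometries? What does it come to at M06-2X/def2-TZVP? And what at ωB97M-V/def2-TZVP?

Take them in that order. The level is B3LYP-D3(BJ)/def2-SVP in the gas phase and the energies are given in electronic energy, unless something else is named; a barrier is counted from the separated molecules. For this step, the calculation arrives at a barrier in electronic energy above the separated molecules at B3LYP-D3(BJ)/def2-SVP in the gas phase that comes to 34.0 kcal/mol.

Next, the step has a barrier in electronic energy above the separated molecules at M06-2X/def2-TZVP//B3LYP-D3(BJ)/def2-SVP in the gas phase that comes to 39.5 kcal/mol. Set against the level of the geometries, in electronic energy in the gas phase, the change from B3LYP-D3(BJ)/def2-SVP to M06-2X/def2-TZVP//B3LYP-D3(BJ)/def2-SVP raises the barrier, counted from the separated molecules, by 5.5 kcal/mol.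

The remaining level assigns the step a barrier in electronic energy above the separated molecules at ωB97M-V/def2-TZVP//B3LYP-D3(BJ)/def2-SVP in the gas phase that comes to 39.4 kcal/mol. Set against the same starting level, in electronic energy in the gas phase, the change from B3LYP-D3(BJ)/def2-SVP to ωB97M-V/def2-TZVP//B3LYP-D3(BJ)/def2-SVP raises the barrier, counted from the separated molecules, by 5.4 kcal/mol.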